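`Br/[CH:9]=[CH:1]/[CH:5]=[CH2:6].C1CC1[CH:2]=[O:4]`

Six atoms make up the ring in which the bonds change: C9, C1, C5 and C6 of the bromodiene `Br/[CH:9]=[CH:1]/[CH:5]=[CH2:6]`, and C2 and O4 of the aldehyde `C1CC1[CH:2]=[O:4]`. C6-C2 forms and C9-O4 forms, and the product `Br[C@H:9]1[CH:1]=[CH:5][CH2:6][C@@H:2](C2CC2)[O:4]1` holds these atoms in a six-membered ring. C6-C5 drops to a single bond, C1-C9 drops to a single bond, and C2-O4 drops to a single bond. C5-C1 rises to a double bond. The transition state has the endo shape. How high is the barrier of this one saddle point, and what has to be named along with the number?

A convention comes before any energy: what follows is electronic energy at ωB97M-V/def2-TZVP on geometries from B3LYP-D3(BJ)/def2-SVP in the gas phase wherever nothing else is named, with each barrier counted from the separated molecules. In that convention the calculation finds a 28.2 kcal/mol barrier in electronic energy above the separated molecules at ωB97M-V/def2-TZVP//B3LYP-D3(BJ)/def2-SVP in the gas phase.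

The kind of energy is the next thing to vary, while the zero stays where it is. With the vibrational ground state included, the same saddle point shows a 29.9 kcal/mol barrier in electronic energy with zero-point energy above the separated molecules at ωB97M-V/def2-TZVP//B3LYP-D3(BJ)/def2-SVP in the gas phase. The thermal terms lead on to a 29.0 kcal/mol barrier in enthalpy above the separated molecules at ωB97M-V/def2-TZVP//B3LYP-D3(BJ)/def2-SVP in the gas phase. What does the step to free energy do? In the harmonic treatment the optimised structures yield a 43.1 kcal/mol barrier in free energy (harmonic, 1 atm) above the separated molecules at ωB97M-V/def2-TZVP//B3LYP-D3(BJ)/def2-SVP in the gas phase. The soft vibrations can be handled in another way, and the result is then a 43.7 kcal/mol barrier in free energy (low modes after Grimme, 1 atm) above the separated molecules at ωB97M-V/def2-TZVP//B3LYP-D3(BJ)/def2-SVP in the gas phase. A free energy also carries a standard state. The standard state of a free energy for dissolved species is a fixed reference concentration of each species, in place of the fixed reference pressure used for a gas. Referred to concentration, the computed value is a 41.8 kcal/mol barrier in free energy (low modes after Grimme, 1 M) above the separated molecules at ωB97M-V/def2-TZVP//B3LYP-D3(BJ)/def2-SVP in the gas phase.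

From where else can the barrier of two reacting molecules be counted? With the other starting point, the climb comes out as a 30.3 kcal/mol barrier in electronic energy above the complex of the two partners at ωB97M-V/def2-TZVP//B3LYP-D3(BJ)/def2-SVP in the gas phase. For free energy from that zero the calculation has a 33.6 kcal/mol barrier in free energy (low modes after Grimme, 1 atm) above the complex of the two partners at ωB97M-V/def2-TZVP//B3LYP-D3(BJ)/def2-SVP in the gas phase. How far apart do the two zeros lie at the level of the geometries? There, counted from the complex of the two partners the barrier in electronic energy at B3LYP-D3(BJ)/def2-SVP in the gas phase is 4.0 kcal/mol higher than counted from the separated molecules. One caution: in a basis of this size each partner borrows the other's basis functions once the two are close, which lowers the complex and the transition state by a few kcal/mol against the separated molecules (basis-set superposition).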